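The question is how high the barrier of the step `C[C:5]1=[C:1](C2OCCO2)[C:2](=[O:10])[C:9](=[O:4])[O:6]1>>C[C:5]([C:1](C1OCCO1)=[C:2]=[O:10])=[O:6].[C-:9]#[O+:4]` lies, how long its two breaking bonds are at the transition state, and where on the path that transition state stands.

The forecaster reasoned that C9 would leave with its own oxygen O4 as a single fragment, while the two bonds tying it into the ring would break in one uneven motion. The step drawn here, read from left to right, is a loss of carbon monoxide from a furan-2,3-dione to an alpha-oxoketene.

The structures can be read as follows. The reactant holds a five-membered ring with one oxygen in it. C9 sits in that ring between the ring oxygen O6 and the ketone carbon C2, and it carries O4 as its carbonyl oxygen. C2 carries O10. C1 bears the dioxolanyl group and C5 bears the methyl group. O6-C9 and C9-C2 break. On the product side C1 is joined to C2, which is now the ketene carbon with O10, and to C5, which now carries O6 as a ketone oxygen. C1-C2 and O6-C5 become double bonds, C1-C5 drops to a single bond, and C9-O4 rises to a triple bond.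

The forecaster reasoned that the products would gain a very stable diatomic and a conjugated ketene, and that the transition state would still have to weaken two bonds at once. One would be a carbon-carbon bond between two carbonyl carbons, and the other a carbon-oxygen bond of ester type. The forecaster inferred the height of the barrier from this demand. The forecaster expected the two bonds to differ in how far each had stretched. The forecaster argued that the bond between the two carbonyl carbons would be long and weak already, and that stretching it would let conjugation set in at C1 and C2. C9-C2 should therefore stretch the further of the two. O6-C9 should keep partial double-bond character of ester type and should stretch less. The forecaster pictured one bond partly broken and the other stretched less, with the product geometry still out of reach. The forecaster concluded that the transition state would be central.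

The answer rests on a calculation, and unless something else is named, an energy here is an electronic energy at PBE0-D3(BJ)/def2-TZVP on geometries from B3LYP-D3(BJ)/def2-SVP in the gas phase, and a barrier is counted from the minimum at the reactant end of the path. In what comes, by bond order is meant the Wiberg bond order in the IAO basis, by charge the IAO charge, at B3LYP-D3(BJ)/def2-SVP.

What does the calculation give for the height? The whole step carries a 22.4 kcal/mol reaction energy in electronic energy between the minima at the two ends of the path at PBE0-D3(BJ)/def2-TZVP//B3LYP-D3(BJ)/def2-SVP in the gas phase. The climb to the transition state comes out as a barrier of 33.9 kcal/mol in electronic energy above the minimum at the reactant end of the path at PBE0-D3(BJ)/def2-TZVP//B3LYP-D3(BJ)/def2-SVP in the gas phase. The blind forecast of 32.0 kcal/mol for the barrier in electronic energy above the minimum at the reactant end of the path at PBE0-D3(BJ)/def2-TZVP//B3LYP-D3(BJ)/def2-SVP in the gas phase came out 1.9 kcal/mol too low, which counts as a hit.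

And how long are the two breaking bonds at the transition state? Along the path the bonds change in one stage, and the saddle point has a single imaginary frequency of 251i cm-1. The carbon-oxygen bond of the ring goes from an O6-C9 distance of 1.39 Å at the reactant end of the path to an O6-C9 distance of 2.06 Å at the transition state. The forecast of 1.75 Å for O6-C9 came out 0.31 Å too short. On the carbon-carbon side, the calculation has a C9-C2 distance of 1.56 Å at the reactant end of the path, then a C9-C2 distance of 2.09 Å at the transition state. The forecast of 2.05 Å for C9-C2 came out 0.04 Å too short, which counts as a hit. Of the stretching of the two breaking bonds in the imaginary mode, O6-C9 makes up 41%, and of the stretching of the two breaking bonds in the imaginary mode, C9-C2 makes up 59%.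

Where, finally, does the transition state stand on the path? The two breaking bonds appear as O6-C9 with a bond order of 0.25 at the transition state and C9-C2 with a bond order of 0.35. The three remaining ring bonds appear as O6-C5 with a bond order of 1.61, C2-C1 with a bond order of 1.42 and C1-C5 with a bond order of 1.17. The carbon-oxygen bonds outside the ring come in as C9-O4 with a bond order of 2.39 and C2-O10 with a bond order of 1.95. The departing carbon goes from a charge of 0.47 e on C9 at the reactant end of the path to a charge of 0.27 e on C9 at the transition state. The ring oxygen goes from a charge of -0.32 e on O6 at the reactant end of the path to a charge of -0.40 e on O6 at the transition state, and the ketone carbon goes from a charge of 0.30 e on C2 at the reactant end of the path to a charge of 0.42 e on C2 at the transition state. O6-C9 has covered 75% of the way to its product bond order, and C9-C2 has covered 60% of the way to its product bond order. O6-C9 is further along than C9-C2 at the transition state. It has also lengthened more from the reactant, so the forecast that C9-C2 would stretch the further of the two does not hold. On average the two breaking bonds stand at 67% of their change in bond order at the transition state. The blind forecast that the transition state would be central does not hold: this is a late transition state. On the same geometries the more reliable ωB97M-V/def2-TZVP gives this step a barrier of 29.8 kcal/mol and a reaction energy of +12.1 kcal/mol.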